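`C1CCC([C@@H:6]([CH:7]=[CH2:5])[S:4][C:8]#[N:3])C1>>C1CCC(/[CH:6]=[CH:7]/[CH2:5][N:3]=[C:8]=[S:4])C1`

`c1coc([C@H:6]([CH:7]=[CH2:5])[S:4][C:8]#[N:3])n1>>c1coc(/[CH:6]=[CH:7]/[CH2:5][N:3]=[C:8]=[S:4])n1`

Taken from left to right as drawn, the one reaction is a [3,3]-sigmatropic rearrangement of an allylic cyanate or thiocyanate to an isocyanate or isothiocyanate and so is the other.

The single change between the two structures is the group on C6: a saturated ring of five carbons in the cyclopentyl member, and in the oxazol-2-yl member an oxazole ring joined through its carbon between the ring oxygen and the ring nitrogen. On the left-hand side of each reaction stands an allylic thiocyanate: C6 carries that group, one hydrogen, the sulfur S4 and a vinyl group made of C7 and C5, and S4 is bonded to C8, which has a triple bond to N3. On the right-hand side stands an allylic isothiocyanate: N3 is bonded to the methylene carbon C5, and C8 stands between N3 and S4 with a double bond to each. In both members the new bond N3-C5 forms and S4-C6 breaks. C8-S4 rises to a double bond and C6-C7 rises to a double bond, drawn trans, while N3-C8 drops to a double bond and C7-C5 drops to a single bond. The changed group stands directly on C6 on both sides, on an atom whose bonds change; C5 lies further off on both sides, and N3 further off again on the right-hand side.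

Both reaction energies are defined alike: the difference between the reactant and the product, each at its lowest located minimum, with the left-hand side subtracted; a difference of 1.0 kcal/mol or less is too close to call; above that, the lower reaction energy is the more negative or less positive one; reactants and products keep the structures optimised at B3LYP-D3(BJ)/def2-SVP, at whichever level their energy is computed; neither the kind of energy nor the medium changes: each number is an electronic reaction energy in the gas phase. The cyclopentyl member has a reaction energy of -16.0 kcal/mol at B3LYP/def2-SVP, the oxazol-2-yl member one of -21.7 kcal/mol: the oxazol-2-yl member is lower in reaction energy by 5.7 kcal/mol. At B3LYP-D3(BJ)/def2-SVP, -12.3 kcal/mol is computed as the reaction energy of the cyclopentyl member, -18.7 kcal/mol as that of the oxazol-2-yl member: the oxazol-2-yl member is lower in reaction energy by 6.4 kcal/mol. Subtracting the cyclopentyl member's reaction energy from the oxazol-2-yl member's gives the energy of a formal exchange: the oxazol-2-yl member's reaction forwards, the cyclopentyl member's backwards. Putting B3LYP-D3(BJ)/def2-SVP in place of B3LYP/def2-SVP shifts the cyclopentyl member's reaction energy by +3.7 kcal/mol and the oxazol-2-yl member's by +3.0 kcal/mol; that takes the difference from -5.7 kcal/mol to -6.4 kcal/mol: a change of 0.7 kcal/mol. In this class, where 206 pairs of 148 reactions are counted, a pair's difference changes by a median of 0.7 kcal/mol, against 1.0 kcal/mol for a reaction energy alone, both as sizes; in eight pairs out of ten the change is 1.4 kcal/mol or less; a lower member can be named at B3LYP/def2-SVP in 144 pairs: at B3LYP-D3(BJ)/def2-SVP the same member is lower in 125, the other in none, and the call is too close in 19; that count includes this pair. On a further pair from this class, take the difference at B3LYP-D3(BJ)/def2-SVP to be its value at B3LYP/def2-SVP: within 1.4 kcal/mol of that value eight times out of ten; of the 144 ranked pairs the ranking survives in 125; single reaction energies are shifted more, but less than twice as much: 1.0 kcal/mol against 0.7 kcal/mol in the median; what is measured is the change of level, not the error of either level. The rule, applied to this pair, misses by 0.7 kcal/mol, within the 1.4 kcal/mol allowed; and the oxazol-2-yl member keeps the lower reaction energy from B3LYP/def2-SVP to B3LYP-D3(BJ)/def2-SVP.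

How often such an estimate holds was counted on some computed cases of the class; for further cases it may hold less often.

B3LYP-D3(BJ)/def2-SVP puts the reaction energies too low: on the same geometries ωB97M-V/def2-TZVP gives -4.4 kcal/mol for the cyclopentyl member and -9.5 kcal/mol for the oxazol-2-yl member.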